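`C/[C:1](N)=[C:3](/C)N[CH:4]=[O:7]`

Let us take this one slowly, and start with the ring in which everything happens. Four atoms make it up: C1, C3, C4 and O7. In the reactant `C/[C:1](N)=[C:3](/C)N[CH:4]=[O:7]` you find C1 and C3 joined by a double bond, each carrying a methyl group, with an amino group on C1. C3 also carries a nitrogen, and that nitrogen holds the formyl group, whose carbon is C4 and whose oxygen is O7. Now look at the product, `C[C:1]1(N)[O:7][CH:4]2N[C:3]21C`. What is new? C3-C4 forms, and C1-O7 forms. C3-C1 drops to a single bond, and C4-O7 drops to a single bond as well. Count the rings in the product with me. C1, O7, C4 and C3 close a ring of four atoms. C3, C4 and the nitrogen between them close a ring of three atoms, and the two rings share the C3-C4 edge.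

That leaves you with questions which the drawings cannot answer. Do the two new bonds close side by side, or one after the other? Where on the path does the transition state lie? How high is the climb?

Two conventions come next, and then we walk. On the bonds: by bond order is meant the Wiberg bond order in the IAO basis, by charge the IAO charge. On the energies: energies are given in electronic energy at B3LYP-D3(BJ)/def2-SVP in the gas phase, unless something else is named, and a barrier is counted from the minimum at the reactant end of the path.

Begin near the reactant end and look at the two gaps that have to close, the one between the two carbons and the one between carbon and oxygen. The calculation finds that 3% into the stretch of the path in which the bonds change, the electronic energy at B3LYP-D3(BJ)/def2-SVP in the gas phase stands at 43.8 kcal/mol above the minimum at the reactant end of the path; C3-C4 is 2.09 Å long (bond order 0.11), C1-O7 is 2.65 Å long (0.03).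

Keep your eyes on the same two distances and move on to the top of the profile. Where is it? According to the calculation, the transition state comes at 54% of the stretch of the path in which the bonds change. How do the two bonds stand there? The calculation says that at the transition state, C3-C4 is further along than C1-O7.

Now step past the top, toward the product end, and ask again how the carbon-carbon contact and the carbon-oxygen contact look. In the calculated path, 75% into the stretch of the path in which the bonds change, the electronic energy at B3LYP-D3(BJ)/def2-SVP in the gas phase stands at 63.2 kcal/mol above the minimum at the reactant end of the path; C3-C4 is 1.48 Å long (bond order 0.92), C1-O7 is 1.99 Å long (0.49).

You have now seen both gaps at two places, so the question of sequence can be put plainly: which bond sets the pace? The calculation's verdict is that along the path C1-O7 lags behind C3-C4. Is there a resting place between the two closures? The calculation shows that the path runs in one stage.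

That leaves the height. For the path we have just walked, the calculation gives a 68.4 kcal/mol barrier in electronic energy above the minimum at the reactant end of the path at B3LYP-D3(BJ)/def2-SVP in the gas phase. On the same geometries, a second treatment of the energy gives a 63.9 kcal/mol barrier in electronic energy above the minimum at the reactant end of the path at ωB97M-V/def2-TZVP//B3LYP-D3(BJ)/def2-SVP in the gas phase.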